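In `COC(=O)c1ccc([C:2]#[C:3]C)cc1` the alkyne carbon C2 carries a benzene ring, and that ring holds an ester group at the para position; the other alkyne carbon, C3, carries a methyl group. Nitrous oxide, `[N-:7]=[N+:6]=[O:1]`, is a chain of three atoms: O1 at one end, N7 at the other, N6 in the middle. N6 bears a formal positive charge and N7 a formal negative one, while O1 bears none. O1 and N7 are each bonded to N6 alone, and C2-C3 is drawn as a triple bond.

The step as a whole is drawn as `[N-:7]=[N+:6]=[O:1].COC(=O)c1ccc([C:2]#[C:3]C)cc1>>COC(=O)c1ccc(-[c:2]2[o:1][n:6][n:7][c:3]2C)cc1`. As drawn, from left to right, this step is a 1,3-dipolar cycloaddition of nitrous oxide to an alkyne. Two bonds form, O1-C2 and N7-C3. This drawing pairs the oxygen end of the chain with the ring-bearing carbon C2 and the nitrogen end with the methyl-bearing carbon C3. In the drawn product, O1, N6, N7, C3 and C2 stand in one five-membered ring, the benzene ring stays on C2, the methyl group stays on C3, and the ester group is drawn unchanged. The product carries no formal charges, and it holds every atom of the two reactants.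

To follow the energy and the bonds along the way, two conventions come in: unless something else is named, barriers are counted from the complex of the two partners and given in electronic energy, in the gas phase, at B3LYP-D3(BJ)/def2-SVP, and bond orders are Wiberg bond orders in the IAO basis. The path runs in one stage. Along that path the pairs to watch are O1 with C2 and N7 with C3. In the calculation, the point at 24% of the stretch of the path in which the bonds change has an electronic energy at B3LYP-D3(BJ)/def2-SVP in the gas phase of 28.2 kcal/mol above the complex of the two partners, with 2.26 Å for O1-C2 (bond order 0.19), 2.10 Å for N7-C3 (0.28).

Where does the transition state lie? The transition state is reached at 31% of the stretch of the path in which the bonds change. How high is the barrier at that place? The calculation gives a 29.0 kcal/mol barrier in electronic energy above the complex of the two partners at B3LYP-D3(BJ)/def2-SVP in the gas phase, and beside it stands a 32.8 kcal/mol barrier in electronic energy above the complex of the two partners at ωB97M-V/def2-TZVP//B3LYP-D3(BJ)/def2-SVP in the gas phase. Does that make the transition state early or late? At the transition state the two forming bonds stand, on average, at 26% of their change in bond order; under 40% counts as early and over 60% as late, so it is early; the per cent of the stretch measures something else, the place on the way.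

The bonds to look at next are again O1-C2 and N7-C3, the two new bonds of the drawing. The point at 97% of the stretch of the path in which the bonds change has an electronic energy at B3LYP-D3(BJ)/def2-SVP in the gas phase of 25.7 kcal/mol below the complex of the two partners, with 1.45 Å for O1-C2 (bond order 1.03), 1.40 Å for N7-C3 (1.19). From the point at 97% of that stretch the energy has 13.5 kcal/mol yet to fall to the minimum at the product end of the path. The step has a reaction energy that comes to -39.2 kcal/mol in electronic energy between the minima at the two ends of the path at B3LYP-D3(BJ)/def2-SVP in the gas phase.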